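Student: When this nitrile ylide meets this alkene with its nitro group, which new bond forms first, and how does the ring come together?

Tutor: Let us begin with what the drawing itself tells us, and take it one atom at a time. Here is the reaction: `[CH:5]#[N+:6][CH2-:2].C[C:9](C)=[CH:4][N+](=O)[O-]>>C[C:9]1(C)[CH:5]=[N:6][CH2:2][C@H:4]1[N+](=O)[O-]`

Start with the left-hand partner. C5 carries one hydrogen and is joined by a triple bond to N6, which bears a formal positive charge. On the other side of N6 sits C2, a methylene end with a formal negative charge. This partner is therefore a chain of three heavy atoms, with C5 and C2 as its two ends.

Now the right-hand partner. C9 and C4 are joined by a double bond. C9 carries two methyl groups and no hydrogen, while C4 carries one hydrogen and the nitro group.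

As drawn, from left to right, this step is a 1,3-dipolar cycloaddition of a nitrile ylide to an alkene.

Compare the two sides of the arrow. C5-C9 forms and C2-C4 forms, and those are the two new bonds. C9-C4 drops to a single bond. On the right, C5 keeps its hydrogen and stands in a double bond to N6. C4 still carries the nitro group, and C9 still carries both methyl groups. The product is a five-membered ring.

The drawing stops there, so now we walk along the path from the reactant end. What follows is electronic energy at B3LYP-D3(BJ)/def2-SVP in the gas phase, with each barrier counted from the complex of the two partners, wherever nothing else is named. Bond orders are Wiberg bond orders in the IAO basis.

Keep your eye on two pairs of atoms, C5 with C9 and C2 with C4: once 25% of the stretch of the path in which the bonds change lies behind, the electronic energy at B3LYP-D3(BJ)/def2-SVP in the gas phase has come to 7.4 kcal/mol above the complex of the two partners; C5-C9 measures 2.27 Å (bond order 0.26), C2-C4 measures 2.77 Å (0.12).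

Where does the transition state lie? The transition state is reached at 28% of the stretch of the path in which the bonds change.

How high is it? The calculation gives a barrier of 7.6 kcal/mol above the complex of the two partners, in electronic energy at B3LYP-D3(BJ)/def2-SVP in the gas phase. Beside it stands a barrier of 9.3 kcal/mol above the complex of the two partners, in electronic energy at ωB97M-V/def2-TZVP//B3LYP-D3(BJ)/def2-SVP in the gas phase.

Which of the two new bonds has come further at the transition state? C5-C9 is further along than C2-C4 at the transition state.

Do the two bonds change together or one after the other? Along the path C2-C4 lags behind C5-C9. C5-C9 is half changed at 39% of the stretch of the path in which the bonds change, and C2-C4 is half changed at 61% of that stretch. The path has a single stage.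

Then look again at C5-C9 and C2-C4: once 75% of the stretch of the path in which the bonds change lies behind, the electronic energy at B3LYP-D3(BJ)/def2-SVP in the gas phase has come to 23.1 kcal/mol below the complex of the two partners; C5-C9 measures 1.58 Å (bond order 0.92), C2-C4 measures 2.20 Å (0.64).

The path goes on beyond the point at 75% of that stretch: the energy there is still 38.2 kcal/mol above the minimum at the product end of the path. The step has a reaction energy that comes to -61.3 kcal/mol between the minima at the two ends of the path, in electronic energy at B3LYP-D3(BJ)/def2-SVP in the gas phase. This step's reaction energy is better taken from ωB97M-V/def2-TZVP, which on the same geometries gives -69.9 kcal/mol.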